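`O=C(C(F)(F)F)[C@@H:3]1[CH:1]=[CH:7][CH2:5][O:9][S@:4]1=O>>O=C(C(F)(F)F)/[CH:3]=[CH:1]/[CH:7]=[CH2:5].O=[S:4]=[O:9]`

`CC(=O)c1ccc([C@H:3]2[CH:1]=[CH:7][CH2:5][O:9][S@@:4]2=O)cc1>>CC(=O)c1ccc(/[CH:3]=[CH:1]/[CH:7]=[CH2:5])cc1.O=[S:4]=[O:9]`

Taken from left to right as drawn, the one reaction is a retro-hetero-Diels-Alder loss of sulfur dioxide from a sultine to a diene and so is the other.

Start with what the trifluoroacetyl member and the 4-acetylphenyl member have in common: the left-hand side of each is one molecule, built on a six-membered ring of C3, C1, C7, C5, O9 and S4. Going round that ring, C3 carries the varied group and is bonded to S4 and C1, C1 and C7 share a double bond, C5 is a methylene carbon joined to O9, and S4 also carries an oxygen outside the ring. The right-hand side of each is two molecules: sulfur dioxide, which holds S4 and O9, and an open-chain diene made of C3, C1, C7 and C5.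

Two bonds are gone on the right-hand side: C3-S4 breaks and C5-O9 breaks. No pair of atoms that is unbonded on the left is bonded on the right. C3-C1 rises to a double bond, C7-C5 rises to a double bond, and O9-S4 rises to a double bond, while C1-C7 drops to a single bond.

The one thing changed from member to member is the group on C3. In the trifluoroacetyl member, the carbonyl carbon of the group is bonded straight to C3, and the three fluorines sit on the next carbon out. In the 4-acetylphenyl member, a benzene ring is bonded to C3, and the acetyl group stands across that ring from C3. On both sides of each reaction the group sits directly on C3, an atom whose bonds change: in the ring it is next to S4, and in the diene it is at the end opposite the methylene carbon C5.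

One definition serves both members: right-hand side less left-hand side, taken between the separate, relaxed molecules of the two sides; lower means further towards the negative; at 1.0 kcal/mol or less apart, two reaction energies are too close to call; in the solvent model no structure is relaxed again: reactants and products stand as optimised in the gas phase; the reaction energies compared are electronic ones, from the single level B3LYP-D3(BJ)/def2-SVP.

The trifluoroacetyl member has a reaction energy of 7.4 kcal/mol in the gas phase, the 4-acetylphenyl member one of 10.9 kcal/mol: the trifluoroacetyl member is lower in reaction energy by 3.5 kcal/mol.

Taken in a conductor-like polarizable continuum model of acetonitrile, the reaction energy is 6.6 kcal/mol in the trifluoroacetyl member's case and 11.0 kcal/mol in the 4-acetylphenyl member's; the trifluoroacetyl member's reaction energy is the lower of the two, by 4.4 kcal/mol.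

The difference, the 4-acetylphenyl member's reaction energy less the trifluoroacetyl member's, is itself a reaction energy: that of a formal exchange, the 4-acetylphenyl member's reaction run forwards and the trifluoroacetyl member's run backwards.

Putting the conductor-like model of acetonitrile in place of the gas phase shifts the trifluoroacetyl member's reaction energy by -0.8 kcal/mol and the 4-acetylphenyl member's by +0.1 kcal/mol; that takes the difference from +3.5 kcal/mol to +4.4 kcal/mol: a change of 0.9 kcal/mol.

For this class the count runs over 240 pairs, which draw on 221 reactions: the median shift of a reaction energy is 0.6 kcal/mol in size, the median change of a difference 0.3 kcal/mol; eight in ten differences change by 0.7 kcal/mol or less; 132 pairs can be ranked in the gas phase, and in the conductor-like model of acetonitrile the ranking is unchanged in 120, reversed in none and lost, as too close, in 12; this pair is part of that count.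

On a further pair from this class, estimate the difference in the conductor-like model of acetonitrile by the one in the gas phase; eight times out of ten the two lie within 0.7 kcal/mol; the ranking is kept in 120 of 132 ranked pairs; single reaction energies are shifted at least twice as much, 0.6 kcal/mol against 0.3 kcal/mol in the median; the accuracy of the continuum model is not what these counts test.

In this pair the difference changes by 0.9 kcal/mol, outside the rule's 0.7 kcal/mol; and the trifluoroacetyl member keeps the lower reaction energy from the gas phase to the conductor-like model of acetonitrile.

How often such an estimate holds was counted on some computed cases of the class; for further cases it may hold less often.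

A basis as small as def2-SVP describes oxidised sulfur poorly. B3LYP-D3(BJ)/def2-SVP puts the gas-phase reaction energies too high: on the same geometries ωB97M-V/def2-TZVP gives +1.0 kcal/mol for the trifluoroacetyl member and +6.0 kcal/mol for the 4-acetylphenyl member.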